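`C[C@@H:5]1[C:6](=O)[CH:2]=[C:9]1c1c(F)c(F)c(F)c(F)c1F`

The bonds to watch in this ring opening are C6-C5, C6-C2, C9-C5 and C2-C9, and you can read them straight off the drawing: `C[C@@H:5]1[C:6](=O)[CH:2]=[C:9]1c1c(F)c(F)c(F)c(F)c1F>>C/[CH:5]=[C:9](/c1c(F)c(F)c(F)c(F)c1F)[CH:2]=[C:6]=O`. C6-C5 breaks. C6-C2 rises to a double bond, C9-C5 rises to a double bond, and C2-C9 drops to a single bond. What becomes of the ring? It is gone in the product: C6 carries its oxygen at the end of an open chain, and C5 keeps its methyl group.

Now make one change. The drawing above has a pentafluorophenyl group on C9; swap it for a 4-nitrophenyl group and you have `C[C@@H:5]1[C:6](=O)[CH:2]=[C:9]1c1ccc([N+](=O)[O-])cc1`. Everything else stays as drawn. Where does the new group sit relative to the reacting atoms? It sits on C9, and C9 is bonded directly to C5, one end of the bond that breaks. So the change is next to the breaking bond, on an atom whose own bonds to C5 and C2 are redrawn in the step.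

What do you want to know, then? How high is the barrier in each member? Where along the path does each transition state stand? What charge do C5 and C6 carry there? And where does the step end?

The setting, unless another is named: electronic energy, ωB97M-V/def2-TZVP//B3LYP-D3(BJ)/def2-SVP, the gas phase; a barrier is measured from the reactant at its lowest located minimum. Start with the barrier. In the calculation, from the pentafluorophenyl member to the 4-nitrophenyl member the barrier in electronic energy above the reactant at its lowest located minimum at ωB97M-V/def2-TZVP//B3LYP-D3(BJ)/def2-SVP in the gas phase goes down by 2.5 kcal/mol, from 33.7 kcal/mol to 31.2 kcal/mol.

Now look at each transition state in turn. The bond orders are of Wiberg's kind, in the IAO basis and the charges are IAO charges, at B3LYP-D3(BJ)/def2-SVP. How far along the path does each one stand? The optimised structures give this pair of answers: the transition state of the pentafluorophenyl member is late, and the transition state of the 4-nitrophenyl member is central. What you make of that pair is up to you.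

Next, take the two ends of the bond that breaks, C6 and C5. Do the two groups on C9 leave different charges on those atoms? The two members are about the same in the charge on C6 and the charge on C5, all at the transition state.

Then go to the end of the step, and compare the ring with the open chain for each member. The reaction energy in electronic energy between the reactant and the product, each at its lowest located minimum at ωB97M-V/def2-TZVP//B3LYP-D3(BJ)/def2-SVP in the gas phase for the pentafluorophenyl member, 1.3 kcal/mol, and that for the 4-nitrophenyl member, 0.3 kcal/mol, are about the same.

Finally, keep the barrier figures from above in mind while you read one other pair: the barrier in electronic energy above the reactant at its lowest located minimum at B3LYP-D3(BJ)/def2-SVP in the gas phase for the 4-nitrophenyl member, 28.3 kcal/mol, is lower than that for the pentafluorophenyl member, 30.7 kcal/mol.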